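The bonds that have to be made and broken carry their atom labels in the reaction `C[N:9]=[CH2:6].C[CH2:2][CH2:3]N>>C/[CH:2]=[CH:3]\N.C[NH:9][CH3:6]`. A carbon-hydrogen bond forms, a hydrogen-nitrogen bond forms, two carbon-hydrogen bonds break, a carbon-carbon single bond becomes a double bond and a carbon-nitrogen double bond becomes a single bond: this step and the other members of its class, steps that start from two molecules, taken from a public data set and computed anew, share this pattern of bonds. Membership goes by the changing bonds and by which of them share an atom, not by what else the molecules bear; the largest member has 9 non-hydrogen atoms. The imine `C[N:9]=[CH2:6]` has its double bond between N9 and C6; N9 bears a methyl group and no hydrogen, and C6 is a methylene end with two hydrogens. The amine `C[CH2:2][CH2:3]N` is an unbranched propyl chain. C3 bears the amino group and two hydrogens, H3 among them. C2 stands between C3 and the terminal methyl group and also bears two hydrogens, H2 among them. The amine gives up one hydrogen from each of these neighbouring carbons, and the imine receives one at each end of its double bond. H2-C2 breaks and C6-H2 forms. H3-C3 breaks and N9-H3 forms. C3-C2 rises to a double bond, and C6-N9 drops to a single bond. At the saddle point the reacting atoms form a ring of six atoms, with H2 between C2 and C6 and H3 between C3 and N9. The products are the enamine `C/[CH:2]=[CH:3]\N`, drawn with the methyl group on C2 and the amino group on C3 on the same side of the new double bond, and dimethylamine `C[NH:9][CH3:6]`, in which N9 now bears the former H3 and C6, with the former H2, is a methyl group. The two barriers are taken from the separated molecules; one level serves throughout, B3LYP-D3(BJ)/def2-SVP, for geometries and harmonic frequencies too; free energies are for ideal gases at 1 atm each, 298.15 K; in this class two molecules meet at the saddle point. A Gibbs free energy of activation adds to the electronic barrier the changes in zero-point energy, thermal enthalpy and, times minus the temperature, entropy. In free energy the barrier of this step reads 48.9 kcal/mol, in electronic energy 39.7 kcal/mol: they differ by the correction, +9.2 kcal/mol. Two molecules become one unit at the saddle point, so free motion turns into vibration: the entropy term alone comes to +12.9 kcal/mol. +8.6 kcal/mol is the median correction over 43 of the class's steps, and +7.4 kcal/mol to +9.4 kcal/mol holds four in five of them; the step told here lies inside that range. To estimate a further step of this class, add 8.6 kcal/mol to its electronic barrier and expect to be within 1.2 kcal/mol, as for at least four in five counted steps. The rule's answer for this step is 48.3 kcal/mol, the calculated barrier 48.9 kcal/mol; they part by 0.6 kcal/mol: inside the margin. This step's electronic barrier is better taken from ωB97M-V/def2-TZVP, which on the same geometries gives 51.2 kcal/mol.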